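`CC(C)/[CH:1]=[S+:5]/[O-:4].c1coc([C:2]#[CH:9])c1>>CC(C)[C@H:1]1[S:5][O:4][C:2](c2ccco2)=[CH:9]1`

`CC(C)/[CH:1]=[S+:5]/[O-:4].FC(F)(F)[C:2]#[CH:9]>>CC(C)[C@H:1]1[S:5][O:4][C:2](C(F)(F)F)=[CH:9]1`

The two reactions drawn here belong to one class: read from left to right, each is a 1,3-dipolar cycloaddition of a sulfine (a thiocarbonyl oxide) to an alkyne.

Same in the 2-furyl member and the trifluoromethyl member: the sulfine and the way its three reacting atoms are joined. The sulfine has an isopropyl group and a hydrogen on C1, a double bond from C1 to S5, and a single bond from S5 to O4; S5 carries the formal plus, O4 the formal minus. Its partner in each case is a terminal alkyne, with C2 triple-bonded to C9 and the hydrogen on C9. Two bonds form in both reactions: C1-C9 and O4-C2. C1-S5 drops to a single bond. C9-C2 drops to a double bond. The one change sits on C2. The 2-furyl member has a 2-furyl group there, a five-membered ring with one oxygen, attached through the ring carbon next to that oxygen. The trifluoromethyl member has a carbon bearing three fluorines. Note for later: the group is bonded directly to C2, an atom that takes one of the new bonds, and it stays outside the ring that closes. Each product is a neutral five-membered ring, running C1, S5, O4, C2, C9, with the isopropyl group on C1 and the varied group on C2.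

No lower barrier is named where the two lie within 1.0 kcal/mol; no structure is optimised anew for either level: the geometries are those of B3LYP-D3(BJ)/def2-SVP; both members' barriers are counted from the separated molecules; the barriers are given in electronic energy, in the gas phase.

At M06-2X/def2-TZVP one finds a barrier of 19.8 kcal/mol for the 2-furyl member and of 19.3 kcal/mol for the trifluoromethyl member, a gap of 0.5 kcal/mol: too close to call.

At ωB97M-V/def2-TZVP the calculation gives 20.9 kcal/mol for the 2-furyl member and 19.2 kcal/mol for the trifluoromethyl member; the gap is 1.7 kcal/mol, and the lower barrier is the trifluoromethyl member's.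

The barriers move by +1.1 kcal/mol for the 2-furyl member and by -0.1 kcal/mol for the trifluoromethyl member between M06-2X/def2-TZVP and ωB97M-V/def2-TZVP; the trifluoromethyl member's barrier less the 2-furyl member's makes a gap of -0.5 kcal/mol before the change and of -1.7 kcal/mol after, a move of 1.2 kcal/mol.

With 566 pairs of 461 reactions of this class counted, a gap moves by 0.2 kcal/mol in the median where a barrier moves by 0.6 kcal/mol (sizes alone), and by 0.5 kcal/mol or less in eight pairs of ten; 259 of the pairs have a gap that is called at M06-2X/def2-TZVP: at ωB97M-V/def2-TZVP the order is kept in 251 of these, turned round in none and too close to call in 8; this pair is among those counted.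

For a further pair of this class, the gap at M06-2X/def2-TZVP stands for the gap at ωB97M-V/def2-TZVP, give or take 0.5 kcal/mol in eight cases of ten; a barrier by itself moves by 0.6 kcal/mol in the median, at least twice as far as a gap (0.2 kcal/mol); these numbers leave aside how near either level comes to the truth.

This pair's gap moves by 1.2 kcal/mol, beyond the allowance of 0.5 kcal/mol; too close to call at M06-2X/def2-TZVP, the pair's order is called at ωB97M-V/def2-TZVP: the trifluoromethyl member has the lower barrier.

How often such an estimate holds was counted on some computed cases of the class; for further cases it may hold less often.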